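I begin with what the forecaster had in front of it. It could see the structures, the bonds that change, the level and the medium. It could see no number of the calculation. So I start from the drawing too.

The step as drawn is `CO[C@@H:1]1[C:2](=O)[CH:7]=[C:8]1N(C)C(C)=O>>CO/[CH:1]=[C:8](\N(C)C(C)=O)[CH:7]=[C:2]=O`.

The step drawn here, read from left to right, is an electrocyclic ring opening of a cyclobutenone to a vinylketene.

I read the reactant atom by atom. The reactant has a four-membered ring. Its atoms are C1, C2, C7 and C8. C1 carries the methoxy group and a hydrogen. C2 is the carbonyl carbon. C7 and C8 share the ring double bond. C8 carries a nitrogen, and that nitrogen bears a methyl group and an acetyl group.

Now the drawn change, one bond at a time. C2-C1 breaks. C2-C7 rises to a double bond. C8-C1 rises to a double bond. C7-C8 drops to a single bond. C2 keeps its oxygen. The product is an open chain.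

Next I retell the forecast. The forecaster reasoned that the barrier should depend on how far the gains of opening pay for the partly broken bond. The forecaster thought the methoxy group on C1 would feed electrons into the breaking bond and lower the barrier. The forecaster argued that the nitrogen on C8 would conjugate through the new double bond toward the ketene, and that this should pull the barrier down as well, but the premise is mistaken: that double bond leads to C1, and the nitrogen is only cross-conjugated with the ketene. The acetyl group was thought to temper that supposed donation. The forecaster reasoned from the opening of a plain cyclobutenone and expected the two donors to discount that reference. The forecaster expected the opening to release only a small amount of energy. From that the forecaster inferred a central transition state. The forecaster pictured C2-C1 stretched a long way past its length in the ring at that point.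

Now I turn to the calculation, one item at a time. I fix the convention before any energy: the level is ωB97M-V/def2-TZVP//B3LYP-D3(BJ)/def2-SVP in the gas phase and the energies are given in electronic energy, unless something else is named; a barrier is counted from the minimum at the reactant end of the path.

How high is the climb? The calculation gives a barrier in electronic energy above the minimum at the reactant end of the path at ωB97M-V/def2-TZVP//B3LYP-D3(BJ)/def2-SVP in the gas phase that comes to 26.6 kcal/mol.

The blind forecast of 26.0 kcal/mol for the barrier in electronic energy above the minimum at the reactant end of the path at ωB97M-V/def2-TZVP//B3LYP-D3(BJ)/def2-SVP in the gas phase came out 0.6 kcal/mol too low, which counts as a hit.

For the whole step I take a reaction energy in electronic energy between the minima at the two ends of the path at ωB97M-V/def2-TZVP//B3LYP-D3(BJ)/def2-SVP in the gas phase that comes to 6.6 kcal/mol. The forecast that the opening would release a small amount of energy does not hold at this level: the step is uphill.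

Next comes the bond that breaks. The optimised structures have C2-C1 at 1.58 Å at the reactant end of the path and C2-C1 at 2.15 Å at the transition state.

The forecast of 2.10 Å for C2-C1 came out 0.05 Å too short, which counts as a hit.

I need the electronic picture now. Charges are IAO charges and bond orders are Wiberg bond orders in the IAO basis, at B3LYP-D3(BJ)/def2-SVP.

I start with the two ends of the breaking bond. The carbonyl end has C2 with a charge of 0.34 e at the reactant end of the path and C2 with a charge of 0.37 e at the transition state. The methoxy end has C1 with a charge of 0.03 e at the reactant end of the path and C1 with a charge of -0.05 e at the transition state.

How far has each bond come at the saddle point? The breaking bond shows a bond order of 0.36 for C2-C1. C2-C1 stands at 62% of its change in bond order. The other three bonds of the change show a bond order of 1.39 for C2-C7, a bond order of 1.26 for C8-C1 and a bond order of 1.27 for C7-C8.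

Along the path the bonds change in one stage.

On the look of the transition state, the blind forecast that the transition state would be central does not hold: the transition state is late.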